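`Br/[CH:5]=[CH:8]\[O:1][CH2:4][C:3]#[CH:2]`

In the reactant as drawn, the bromine sits on C5, a vinyl carbon double-bonded to C8, and C8 carries the ether oxygen O1. On the other side of O1 stands the methylene carbon C4, joined to C3, and C3 is triple-bonded to the terminal carbon C2. The step as drawn is `Br/[CH:5]=[CH:8]\[O:1][CH2:4][C:3]#[CH:2]>>Br[C@@H:5]([CH:2]=[C:3]=[CH2:4])[CH:8]=[O:1]`.

The step drawn here, read from left to right, is a propargyl Claisen-type [3,3]-sigmatropic rearrangement to an allene.

The new bond C5-C2 forms and O1-C4 breaks. In the product, C8 and O1 make up an aldehyde group, C2, C3 and C4 make up an allene, and C5 carries the bromine, the aldehyde carbon C8 and the allene end C2.

The forecaster reasoned that the six atoms C5, C8, O1, C4, C3 and C2 would form a cyclic array and that the shift would be concerted. With a single transition state and no intermediate, the path would run in one stage. The forecaster argued that bending the alkyne end C2 and building an allene would add to the barrier. The forecaster inferred that O1-C4 would stretch substantially while C5-C2 was still long, and that O1-C4 would therefore change before C5-C2. The forecaster judged that the geometry would lie between reactant and product, and that the transition state would be central.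

What follows is electronic energy at B3LYP-D3(BJ)/def2-SVP in the gas phase wherever nothing else is named, with each barrier counted from the minimum at the reactant end of the path. Throughout, charges are IAO charges and bond orders are Wiberg bond orders in the IAO basis.

With C5-C2 and O1-C4 in view, at 26% of the stretch of the path in which the bonds change the electronic energy at B3LYP-D3(BJ)/def2-SVP in the gas phase is 25.5 kcal/mol above the minimum at the reactant end of the path, with C5-C2 at 2.46 Å (bond order 0.14), O1-C4 at 1.71 Å (0.66).

Where does the transition state lie? The transition state comes at 41% of the stretch of the path in which the bonds change. The blind forecast that the transition state would be central does not hold: judged by how far the bond changes have come, the transition state is early.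

At that saddle point, at the transition state, C5-C2 is less advanced than O1-C4. And where does each of the two bonds reach the midpoint of its change? O1-C4 reaches half of its change at 40% of the stretch of the path in which the bonds change, and C5-C2 reaches half of its change at 57% of that stretch. As to their sequence, the blind forecast that O1-C4 would change before C5-C2 along the path has the numbers leaning its way: they put O1-C4 ahead, though not by enough on every measure for a firm call.

How high is the saddle point? The calculation gives a barrier of 34.0 kcal/mol in electronic energy above the minimum at the reactant end of the path at ωB97M-V/def2-TZVP//B3LYP-D3(BJ)/def2-SVP in the gas phase. The second figure for the climb is a barrier of 28.8 kcal/mol in electronic energy above the minimum at the reactant end of the path at B3LYP-D3(BJ)/def2-SVP in the gas phase. The blind forecast of 30.0 kcal/mol for the barrier in electronic energy above the minimum at the reactant end of the path at B3LYP-D3(BJ)/def2-SVP in the gas phase lies 1.2 kcal/mol over the calculated value and counts as a hit.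

As for the form of the profile, the blind forecast that the path would run in one stage holds: the path has a single stage.

Returning to C5-C2 and O1-C4, at 98% of the stretch of the path in which the bonds change the electronic energy at B3LYP-D3(BJ)/def2-SVP in the gas phase is 6.5 kcal/mol below the minimum at the reactant end of the path, with C5-C2 at 1.57 Å (bond order 0.95), O1-C4 at 2.36 Å (0.04). At 98% of that stretch the path is not yet at its end: the energy there lies 17.3 kcal/mol above the minimum at the product end of the path. The step has a reaction energy in electronic energy between the minima at the two ends of the path at B3LYP-D3(BJ)/def2-SVP in the gas phase that comes to -23.8 kcal/mol.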